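Question: by which rival cycloaddition paths can the bromodiene `Br/[CH:3]=[CH:2]/[CH:5]=[CH2:8]` combine with the nitroso compound `C[N:7]=[O:4]`, what barrier does each path have, and what sets their transition states apart?

All three paths share the starting molecules and the same kind of event. The carbon chain of the bromodiene runs from C3, which bears the bromine, through C2 and C5 to the methylene end C8. The nitroso compound offers the pair N7 and O4, with a methyl group on N7. In every path the two chain ends each take one atom of that pair, and the reacting atoms form a ring of six atoms at the transition state. In the drawn structures C2-C5 rises to a double bond, while C3-C2, C5-C8 and N7-O4 each drop to a single bond.

The fork lies in which end takes which atom. On the endo meta path the new bonds are C8-N7 and C3-O4, and the product is `C[N:7]1[CH2:8][CH:5]=[CH:2][C@@H:3](Br)[O:4]1`, with bromine on the carbon next to oxygen. On the two ortho paths the new bonds are C3-N7 and C8-O4, and the product is `CN1OCC=C[C@H]1Br`, with bromine on the carbon next to nitrogen. These two paths make the same bonds and go by the names exo ortho and endo ortho.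

Three things are open. How far have the new bonds come at each saddle point? Do the two new bonds of one path advance evenly? How high is each barrier from the common zero?

On the terms used, the bond orders are of Wiberg's kind, in the IAO basis and the charges are IAO charges, at B3LYP-D3(BJ)/def2-SVP. For the endo meta path, on average the two forming bonds stand at 27% of their change in bond order at the transition state of the endo meta path. For the exo ortho path, on average the two forming bonds stand at 37% of their change in bond order at the transition state of the exo ortho path. For the endo ortho path, on average the two forming bonds stand at 30% of their change in bond order at the transition state of the endo ortho path. On the position of the saddle points, the transition state is early in all three paths.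

Now the energies, for which a convention is needed: unless something else is named, an energy here is an electronic energy at ωB97M-V/def2-TZVP on geometries from B3LYP-D3(BJ)/def2-SVP in the gas phase, and a barrier is counted from the separated molecules. The three computed barriers stand as follows, in rising order of the barrier in electronic energy above the separated molecules at ωB97M-V/def2-TZVP//B3LYP-D3(BJ)/def2-SVP in the gas phase: the endo meta path, 13.2 kcal/mol, and the endo ortho path, 13.7 kcal/mol, about the same; the exo ortho path, 21.9 kcal/mol. For the two paths that differ in both name and bonds, the barrier in electronic energy above the separated molecules at ωB97M-V/def2-TZVP//B3LYP-D3(BJ)/def2-SVP in the gas phase of the exo ortho path lies 8.7 kcal/mol above that of the endo meta path. The products are the next thing to compare, in rising order of the reaction energy in electronic energy between the separate, relaxed molecules of the two sides at ωB97M-V/def2-TZVP//B3LYP-D3(BJ)/def2-SVP in the gas phase: the endo ortho path, -40.1 kcal/mol, and the exo ortho path, -40.1 kcal/mol, and the endo meta path, -39.2 kcal/mol, about the same.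

What distinguishes the transition states? Take the evenness of the two new bonds. Within the endo meta structure, at the transition state of the endo meta path, C3-O4 is less advanced than C8-N7. In the endo ortho structure, C3-N7 is further along than C8-O4 at the transition state of the endo ortho path. A single measure of evenness covers all three, in rising order of the synchronicity at the transition state: the endo meta path, 0.42; the endo ortho path, 0.52; the exo ortho path, 0.90. Next comes the nitrogen atom, which is bonded to a different chain end in the meta and ortho paths, in rising order of the charge on N7 at the transition state: the exo ortho path, 0.05 e; the endo meta path, 0.10 e, and the endo ortho path, 0.11 e, about the same.

What remains is the pair of endo paths, which lead to different products. In the calculation, the barrier in electronic energy above the separated molecules at ωB97M-V/def2-TZVP//B3LYP-D3(BJ)/def2-SVP in the gas phase of the endo ortho path and that of the endo meta path lie 0.5 kcal/mol apart, which counts as about the same. As the verdict, the endo meta path and the endo ortho path lie too close to name a winner.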